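A: The bonds to be made and broken in `COC(OC)[C:7]1=[C:1](C)[CH2:2][S:9](=O)(=O)[CH2:5]1>>COC(OC)[C:7]([C:1](C)=[CH2:2])=[CH2:5].O=[S:9]=O` are these: C2-S9 breaks, C5-S9 breaks, C2-C1 rises to a double bond, C7-C5 rises to a double bond, and C1-C7 drops to a single bond.

B: So nothing new forms between atoms that start apart?

A: Right. Two bonds break and none forms, and the other three stay bonds and change their order.

B: Where do those bonds sit in the starting material?

A: The reactant is a five-membered ring, built from S9, the methylene carbons C2 and C5, and the alkene carbons C1 and C7. The double bond C1-C7 lies across the ring from S9. S9 carries two oxygens, each doubly bonded, which makes it a sulfone sulfur.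

B: And the substituents?

A: C1 bears a methyl group and C7 a dimethoxymethyl group. C2 is bonded to C1 and S9, and C5 is bonded to C7 and S9.

B: Then the two carbon-sulfur bonds are different bonds?

A: Yes. C2-S9 lies on the methyl side of the ring, and C5-S9 lies on the dimethoxymethyl side.

B: What is left once S9 has gone?

A: Two molecules. S9 leaves with both its oxygens as sulfur dioxide, `O=S=O`. The four carbons C2, C1, C7 and C5 stay as an open chain, the diene `[CH2:2]=[C:1](C)[C:7](=[CH2:5])C(OC)OC`, with a double bond at each end and the single bond C1-C7 between them. The methyl and dimethoxymethyl groups stay on C1 and C7, and none of their own bonds changes.

B: How high is the saddle point that separates the ring from the two products?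

A: No structure was relaxed in a solvent: each number there rests on single points at the gas-phase geometries and is set against the gas phase; energies are electronic, at B3LYP-D3(BJ)/def2-SVP, the barrier counted from the minimum at the reactant end of the path; 0.5 kcal/mol or less counts as about the same. The calculation finds a barrier of 19.6 kcal/mol in the gas phase.

B: The conductor-like model raises the barrier by 1.6 kcal/mol in acetonitrile and raises it by 0.9 kcal/mol in toluene.

A: SMD raises the barrier by 1.6 kcal/mol in acetonitrile and raises it by 1.0 kcal/mol in toluene.

B: The conductor-like model and SMD lie within 0.5 kcal/mol of each other in the barrier, for each solvent.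

A: The charges are IAO charges.

B: The labelled atoms as drawn are the ring atoms C1, C2, C5, C7 and S9, and at them C2-S9 breaks, C5-S9 breaks, C2-C1 rises to a double bond, C7-C5 rises to a double bond and C1-C7 drops to a single bond.

A: Signs aside, the labelled atoms bear 0.62 e less charge at the transition state than at the reactant end of the path.

B: In every 100 steps computed alike whose labelled atoms bear over 0.10 e less charge, signs aside, at the transition state, acetonitrile in the conductor-like model lowers the barrier in 31, raises it in 33 and leaves it about the same in 36: this step belongs to the 33 with the higher barrier; in SMD acetonitrile raises this step's barrier. This step's gas-phase barrier is better taken from ωB97M-V/def2-TZVP, which on the same geometries gives 34.1 kcal/mol.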